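Given `CO[C:6](=[S:7])[O:2][c:5]1ccc(C(=O)C(F)(F)F)cc1>>CO[C:6]([S:7][c:5]1ccc(C(=O)C(F)(F)F)cc1)=[O:2]`, which bonds have to be made and which have to be broken, and between which atoms?

C5-S7 has to be made and C5-O2 has to be broken. As drawn, from left to right, this step is a 1,3 shift of an aryl group from oxygen to sulfur in O-aryl thiono compounds.

Let us read each side in turn. The molecule on the left is built around C6, a carbon with three partners: a methoxy group on a single bond, O2 on a single bond and S7 on a double bond. O2 has a second partner, C5, which is a carbon of a benzene ring. S7 has no second partner. At the para position to C5 the ring bears a carbonyl group, and the carbon of that group bears a trifluoromethyl group.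

The molecule on the right is an isomer of the one on the left, with the same atoms joined differently. C6 has the methoxy group, O2 and S7 as its partners here too, but O2 is now the doubly bonded atom and has no second partner. S7 now has two single bonds, one to C6 and one to C5.

O2-C6 rises to a double bond, and C6-S7 drops to a single bond. O2, C6 and S7 form a chain on both sides, with C6 in the middle. C5 is bonded to one end of that chain on the left and to the other end on the right. The molecule on the left holds a thiocarbonyl group at C6 and one carbonyl group, the one on the ring. The molecule on the right holds two carbonyl groups, the one at C6 and the one on the ring.

Reaction energies are differences between the reactant and the product, each at its lowest located minimum; the two levels differ in how the energy is computed, not in the structures: the geometries are those of B3LYP-D3(BJ)/def2-SVP; the energies are electronic, in the gas phase. For this step the calculation gives a reaction energy of -13.1 kcal/mol at M06-2X/def2-TZVP and of -14.3 kcal/mol at ωB97M-V/def2-TZVP; the shift is -1.2 kcal/mol. In this class, with 253 steps counted, shifts run from -1.5 kcal/mol to -1.1 kcal/mol in eight cases of ten, with a median of -1.2 kcal/mol; among those counted, this step lies inside that span. As to a further step of the class, the class's rule gives that step's reaction energy at ωB97M-V/def2-TZVP as the one at M06-2X/def2-TZVP less 1.2 kcal/mol, give or take 0.3 kcal/mol (how far that span reaches from its median); the margin tells how well the one level can stand in for the other in this class, not how accurate either is. Worked on this step, -13.1 kcal/mol less 1.2 kcal/mol makes -14.3 kcal/mol: the value at ωB97M-V/def2-TZVP, to the tenth; taken over unchanged, the value at M06-2X/def2-TZVP would lie 1.2 kcal/mol from the one at ωB97M-V/def2-TZVP.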